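On seeing `CC[CH:8]=[N+:7]=[N-:9].CC(=O)OC[C:3]#[C:5]C>>CC[C@H:8]1[N:7]=[N:9][C:5](C)=[C:3]1COC(C)=O`, the forecaster thought of the diazo carbon C8 as the nucleophilic end of the dipole. It reasoned that C8 would bond to C3, the alkyne carbon that carries the chain with the ester group, and that the terminal nitrogen N9 would go to C5, the carbon that carries the methyl group.

The step drawn here, read from left to right, is a 1,3-dipolar cycloaddition of a diazo compound to an alkyne. Partner A is `CC[CH:8]=[N+:7]=[N-:9]`, which bears N7, C8 and N9, and partner B is `C[C:5]#[C:3]COC(C)=O`, which bears C3 and C5. Read from the drawing, C8-C3 and N9-C5 are the two bonds that form, and the five atoms C8, N7, N9, C5 and C3 make up the ring of the product `CC[C@H:8]1[N:7]=[N:9][C:5](C)=[C:3]1COC(C)=O`. C8 keeps its ethyl group and its hydrogen.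

How high should the barrier be? The forecaster judged the alkyl diazo compound to be a good dipole. It reasoned that the alkyne would lack a strong conjugating acceptor and that substitution at both alkyne ends would add some cost. It also argued that two molecules joining would give up translational and rotational entropy, which should lift the free-energy barrier above the electronic one. The forecaster concluded with one figure for that free-energy barrier.

How long should the two forming bonds be at the saddle point? The forecaster expected both to stand longer than in the product. It reasoned that C8-C3 would be the shorter of the pair, since the diazo carbon should be the softer end and the alkyne carbon beside the ester-bearing chain should be the more electrophilic site.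

Where on the path should the saddle point lie? The forecaster pictured the alkyne still close to linear and the diazo unit only mildly bent. It concluded that the transition state would be early.

What does the calculation make of the path? The path runs in one stage. And the forming bonds? The optimised structure has a C8-C3 distance of 2.28 Å at the transition state. The forecast of 2.20 Å for C8-C3 came out 0.08 Å too short, which counts as a hit. The nitrogen-carbon bond shows an N9-C5 distance of 2.34 Å. The forecast of 2.50 Å for N9-C5 came out 0.16 Å too long. The computed path closes the ring with a C8-C3 distance of 1.50 Å at the product end of the path and an N9-C5 distance of 1.44 Å.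

By bond order is meant the Wiberg bond order in the IAO basis, by charge the IAO charge, at B3LYP-D3(BJ)/def2-SVP. How far, in those terms, have the bonds come? The forming pair shows C8-C3 with a bond order of 0.28 at the transition state and N9-C5 with a bond order of 0.24. C8-C3 stands at 28% of its change in bond order, and N9-C5 stands at 22% of its change in bond order. On average the two forming bonds stand at 25% of their change in bond order, with a synchronicity of 0.88 at the transition state. The bonds already present in the partners show C8-N7 with a bond order of 1.32 at the transition state, C3-C5 with a bond order of 2.49 and N7-N9 with a bond order of 2.28. As for the place of the saddle point on the path, the blind forecast that the transition state would be early holds: this is an early transition state.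

What do the orbitals of the two partners look like? Partner A offers the HOMO of partner A at -5.7 eV at B3LYP-D3(BJ)/def2-SVP and the LUMO of partner A at -1.2 eV at B3LYP-D3(BJ)/def2-SVP. Partner B offers the HOMO of partner B at -7.1 eV at B3LYP-D3(BJ)/def2-SVP and the LUMO of partner B at 0.2 eV at B3LYP-D3(BJ)/def2-SVP. The gap from the HOMO of partner A to the LUMO of partner B at B3LYP-D3(BJ)/def2-SVP, 5.9 eV, and the gap from the HOMO of partner B to the LUMO of partner A at B3LYP-D3(BJ)/def2-SVP, 5.9 eV, are about the same. Between the two molecules, partner A has given up 0.10 e of charge at the transition state, and partner B has taken up 0.10 e of charge at the transition state.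

Energies are given in free energy (harmonic, 1 atm) at ωB97M-V/def2-TZVP//B3LYP-D3(BJ)/def2-SVP in the gas phase and a barrier is counted from the separated molecules, unless something else is named. What does reaching the saddle point cost the two partners? The electronic distortion energy of partner B at B3LYP-D3(BJ)/def2-SVP in the gas phase, 11.5 kcal/mol, is smaller than that of partner A, 15.5 kcal/mol. The 15.5 kcal/mol of electronic energy to distort partner A, the 11.5 kcal/mol of electronic energy to distort partner B and the electronic interaction energy of -18.0 kcal/mol between them add up to the barrier of 9.0 kcal/mol in electronic energy above the separated molecules at B3LYP-D3(BJ)/def2-SVP in the gas phase. The barrier, counted from the separated molecules, rises by 1.8 kcal/mol on the way from the gas phase into the SMD (solvation model based on density) continuum model of toluene, at B3LYP-D3(BJ)/def2-SVP, in electronic energy. The barrier, counted from the separated molecules, rises by 2.4 kcal/mol on the way from the gas phase into the SMD (solvation model based on density) continuum model of acetonitrile, at B3LYP-D3(BJ)/def2-SVP, in electronic energy. The whole step comes with a -41.5 kcal/mol reaction energy at ωB97M-V/def2-TZVP//B3LYP-D3(BJ)/def2-SVP in the gas phase, in free energy (harmonic, 1 atm), between the separate, relaxed molecules of the two sides.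

How high is the barrier in free energy? Level after level on the same structures (the saddle point and the minima on both sides, from B3LYP-D3(BJ)/def2-SVP), the barrier in free energy (harmonic, 1 atm) above the separated molecules in the gas phase reads 24.5 kcal/mol at B3LYP-D3(BJ)/def2-SVP, 27.2 kcal/mol at PBE0-D3(BJ)/def2-TZVP, 27.6 kcal/mol at ωB97X-D/def2-SVP, 31.1 kcal/mol at ωB97X-D/def2-TZVP and 29.0 kcal/mol at ωB97M-V/def2-TZVP. The blind forecast of 25.0 kcal/mol for the barrier in free energy (harmonic, 1 atm) above the separated molecules at ωB97M-V/def2-TZVP//B3LYP-D3(BJ)/def2-SVP in the gas phase came out 4.0 kcal/mol too low.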